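`C[CH2:2][NH:7][CH:1](N)[CH:3](C)O`

Three bonds have to be made or broken here: C3-H2 forms, C1-C3 breaks and C2-H2 breaks. I also write down the fourth change I can read off the drawing: C2-N7 rises to a double bond.

Now the reactant, `C[CH2:2][NH:7][CH:1](N)[CH:3](C)O`. C1 carries an amino group and is joined to N7 and to C3. C3 carries a hydroxyl group and a methyl group. N7 links C1 to C2, and C2 carries a methyl group and H2.

So C3 leaves C1 and takes H2 from C2. That one step gives two molecules. The first is `C/[CH:2]=[NH+:7]\[CH-:1]N`, with a formal plus charge on N7 and a formal minus charge on C1. The second is `C[CH2:3]O`, where C3 now holds the former H2. At the saddle point the reacting atoms form a ring of five atoms: C1, C3, H2, C2 and N7.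

I fix the structures next. The saddle point and the minima on both sides were optimised at B3LYP-D3(BJ)/def2-SVP. Every other level is a single point on those structures.

Two questions are open. How much does the barrier shift from level to level? And how high is it at each one?

What follows is electronic energy at B3LYP-D3(BJ)/def2-SVP in the gas phase wherever nothing else is named, with each barrier counted from the minimum at the reactant end of the path. I begin with the other level on the same basis set. Set against B3LYP-D3(BJ)/def2-SVP, B3LYP/def2-SVP//B3LYP-D3(BJ)/def2-SVP moves the barrier, counted from the minimum at the reactant end of the path, by 0.4 kcal/mol, which counts as about the same, both in electronic energy in the gas phase. Then I change functional and basis set at once. Set against B3LYP-D3(BJ)/def2-SVP, ωB97M-V/def2-TZVP//B3LYP-D3(BJ)/def2-SVP raises the barrier, counted from the minimum at the reactant end of the path, by 8.1 kcal/mol, both in electronic energy in the gas phase.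

With the shifts settled, I turn to the barriers themselves. Keeping the structures of the saddle point and of the minima on both sides as B3LYP-D3(BJ)/def2-SVP gave them, the barrier in electronic energy above the minimum at the reactant end of the path in the gas phase is 71.7 kcal/mol at B3LYP-D3(BJ)/def2-SVP, 71.2 kcal/mol at B3LYP/def2-SVP and 79.8 kcal/mol at ωB97M-V/def2-TZVP.

One question remains: what separates the two ends of the path at each level? The calculation gives a reaction energy in electronic energy between the minima at the two ends of the path at B3LYP-D3(BJ)/def2-SVP in the gas phase that comes to 37.4 kcal/mol. Next comes a reaction energy in electronic energy between the minima at the two ends of the path at B3LYP/def2-SVP//B3LYP-D3(BJ)/def2-SVP in the gas phase that comes to 35.0 kcal/mol. The last entry for this step is a reaction energy in electronic energy between the minima at the two ends of the path at ωB97M-V/def2-TZVP//B3LYP-D3(BJ)/def2-SVP in the gas phase that comes to 45.4 kcal/mol.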